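`c1cc[c:2]([CH3:9])[c:6](-[c:10]2[c:3]3[n:8]c(cc(n3n[cH:4]2)NCc2ccccn2)C)[c:1]1[CH3:7]`

C6-C10 is what moves, and I begin there. I draw the molecule around it: `c1cc[c:2]([CH3:9])[c:6](-[c:10]2[c:3]3[n:8]c(cc(n3n[cH:4]2)NCc2ccccn2)C)[c:1]1[CH3:7]`. The origin of both geometries and energies is OrbMol v2, a neural network potential. I read the bond first. C6 belongs to a benzene ring. C10 belongs to the five-membered ring of a fused pair, a pyrazole sharing an edge with a pyrimidine. The six-membered ring of that pair carries a methyl group and an amino arm ending in a pyridine ring. Both sit away from C6-C10, and I set them aside. No bond forms or breaks here, and start and end look alike on paper. What happens here is a biaryl-type turn through the plane. Around C6-C10, C3 belongs to a fused ring, C4 bears a hydrogen, C2 bears a methyl group and C1 bears a methyl group. I mark the atoms that meet. H9 sits on the methyl group of C2, H7 on the methyl group of C1, and H4 on C4. N8 is a ring nitrogen bonded to C3. Going through the plane brings C2 past C4 and C1 past C3. A turn in the opposite sense is equivalent in the drawing, as one ring is symmetric about the axis, and was not computed. The drawing gives me connections alone, and I have questions. How far do the ring planes swing? Does C6-C10 stretch on the way through? Does the outer angle at C10 open? Which contact is tightest, H9 against H4 or H7 against N8? How high is the top, and do start and finish differ? I take the shape first. At the top the angle between the two ring planes comes to 3°; it is about 65° at the outset and about 65° at the finish. At the top the torsion angle C2-C6-C10-C3 comes to -177°. At the top C6-C10 is 1.50 Å; it is 1.48 Å at the outset and 1.48 Å at the finish. At the top the angle C6-C10-C4 comes to 125°; it is 128° at the outset and 129° at the finish. Where C2 passes C4, the nearest approach is H9···H4 at 1.90 Å. Where C1 passes C3, the nearest approach is H7···N8 at 2.38 Å. Now I turn to the energies. The zero is the starting form, in gas-phase electronic energy. The path crosses a saddle point 17.7 kcal/mol above the start. A single initial conformer stands behind the barrier. End minus start is 0.0 kcal/mol, too little to call one the lower. The potential mimics ωB97M-V/def2-TZVPD.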